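Which groups sit at the reacting atoms in `COC(O)N[CH2:3][CH2:7][NH2:8]>>[NH2+:8]=[CH-:7].COC(O)N[CH3:3]`? An amino group, N8, sits on C7, and C7 also carries two hydrogens, H7 among them. Next door, C3 carries two hydrogens and the nitrogen of the chain, and that nitrogen is bonded to a carbon bearing a hydroxyl group and a methoxy group. The steps of one class all share one pattern of changing bonds between the same elements; in this step a carbon-hydrogen bond forms, a carbon-carbon bond breaks, a carbon-hydrogen bond breaks and a carbon-nitrogen single bond becomes a double bond; the members are steps that start from one molecule, taken from two public data sets and computed anew. In the steps of one class the same bonds change and the same ones share an atom; the members have at most 10 non-hydrogen atoms. What is the reactant, then? It is one open chain, with C3 and C7 as two neighbouring methylene carbons and the amino group at its end. How many molecules come out? Two: a small fragment made of C7 and N8, and the rest of the chain, which now ends at C3. Which bonds change between the named atoms? C7-H7 breaks, C3-H7 forms and C3-C7 breaks, and at the saddle point C3, C7 and H7 form a ring of three atoms, with N8 outside it. What is new in the products? C3 is now a methyl group on its nitrogen, with the former H7 as its third hydrogen. C7-N8 rises to a double bond; C7 bears one hydrogen and a formal negative charge, and N8 bears two hydrogens and a formal positive charge. Counted from the minimum at the reactant end of the path: electronic energies, gas phase, geometries from B3LYP-D3(BJ)/def2-SVP throughout. Between B3LYP/def2-SVP and B3LYP-D3(BJ)/def2-SVP this step's barrier moves by +0.1 kcal/mol: from 73.8 kcal/mol to 73.9 kcal/mol. In its class, 94 steps computed alike, the same change comes to 0.0 kcal/mol in the median and to between -0.5 kcal/mol and +0.4 kcal/mol in eight of ten: this step lies inside that span. The class's median move is small, 0.0 kcal/mol, so it is the allowance that counts; for a next step computed alike expect the barrier at B3LYP-D3(BJ)/def2-SVP within 0.5 kcal/mol of its barrier at B3LYP/def2-SVP plus the class's median: eight of ten or more of the counted steps lay inside. This step's own barriers, 73.8 kcal/mol at B3LYP/def2-SVP and 73.9 kcal/mol at B3LYP-D3(BJ)/def2-SVP, differ by 0.1 kcal/mol; the sum with the median, 73.8 kcal/mol, is 0.1 kcal/mol off, within the allowance. This step is one of the 94 steps counted. B3LYP-D3(BJ)/def2-SVP puts this step's barrier too low: on the same geometries ωB97M-V/def2-TZVP gives 81.6 kcal/mol.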